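`COC[N:4]=[N+:1]=[N-:8].COC(=O)OC[C:7]#[CH:2]>>COC[n:4]1[n:1][n:8][c:7](COC(=O)OC)[cH:2]1`

`C[N:4]=[N+:1]=[N-:8].COC(=O)OC[C:7]#[CH:2]>>COC(=O)OC[c:7]1[n:8][n:1][n:4](C)[cH:2]1`

The pair shown is made of two reactions of a single class: each time, from left to right as drawn, a 1,3-dipolar cycloaddition of an azide to an alkyne.

The methoxymethyl member and the methyl member have the same alkyne on the left-hand side: C7 and C2 are joined by a triple bond, C2 carries a hydrogen atom, and C7 carries a methylene group that leads through oxygen to a methyl carbonate. Its partner in each case is an organic azide, a chain of three nitrogen atoms in the sequence N4, N1, N8, with a positive formal charge on N1 and a negative one on N8. The right-hand side of each reaction is one molecule, a triazole, whose ring of five atoms runs N4, N1, N8, C7, C2 and back to N4. This molecule has two bonds that the left-hand side lacks: N4-C2 and N8-C7. Gone are the triple bond between C2 and C7, the double bonds of the azide chain and both formal charges. The one group that is changed is the substituent on N4. In the methoxymethyl member, a methylene carbon bearing the methoxy oxygen is bonded to N4; in the methyl member, a methyl carbon is. On each side this group stands on an atom whose bonds change: on the left on N4 as the end of the azide chain, on the right on N4 as the ring atom bonded to C2.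

Either member's reaction energy is a difference between the separate, relaxed molecules of the two sides: right-hand side less left-hand side; the structures of reactants and products were optimised once, in the gas phase, and both media use them; the reaction energies compared are electronic ones, from the single level B3LYP-D3(BJ)/def2-SVP; lower means more negative or less positive, and a lower member is named only where the two differ by more than 1.0 kcal/mol.

The methoxymethyl member has a reaction energy of -79.0 kcal/mol in the gas phase, the methyl member one of -79.7 kcal/mol: a difference of 0.7 kcal/mol, too close to call.

For the reaction energy in a conductor-like polarizable continuum model of acetonitrile the calculation returns -78.9 kcal/mol for the methoxymethyl member and -80.3 kcal/mol for the methyl member; the methyl member's reaction energy is the lower of the two, by 1.4 kcal/mol.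

The difference, the methyl member's reaction energy less the methoxymethyl member's, is what a formal exchange would cost or give: the methyl member's reaction forwards together with the methoxymethyl member's backwards.

Putting the conductor-like model of acetonitrile in place of the gas phase shifts the methoxymethyl member's reaction energy by +0.1 kcal/mol and the methyl member's by -0.6 kcal/mol: the difference goes from -0.7 kcal/mol to -1.4 kcal/mol, a change of 0.7 kcal/mol.

From 327 reactions of this class 420 pairs were formed and counted: a pair's difference changes by a median of 0.4 kcal/mol, against 1.2 kcal/mol for a reaction energy alone, both as sizes; in eight pairs out of ten the change is 1.0 kcal/mol or less; a lower member is named in the gas phase in 264 pairs; in the conductor-like model of acetonitrile that member stays lower in 215, gives way in 1, and the call is too close in 48; this pair is one of the pairs counted for the class.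

In the case of one more pair from this class, the difference in the conductor-like model of acetonitrile can be put equal to the one in the gas phase, a rule that is off by 1.0 kcal/mol or less eight times out of ten; the ranking is kept in 215 of 264 ranked pairs; one reaction energy alone shifts by 1.2 kcal/mol in the median, at least double the 0.4 kcal/mol of a difference; agreement between the two settings is counted; the accuracy of the continuum model is a separate matter.

This pair's own difference changes by 0.7 kcal/mol between the two settings, within the rule's 1.0 kcal/mol; no ranking can be given in the gas phase; in the conductor-like model of acetonitrile the methyl member is the lower.

How often such an estimate holds was counted on some computed cases of the class; for further cases it may hold less often.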